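Only hydrogens sit on the reacting carbons of `[CH2:1]=[S+:5][O-:9].[CH:3]#[CH:8]>>[CH2:1]1[S:5][O:9][CH:8]=[CH:3]1`. C1 is a methylene end with two hydrogens, and C3 and C8 carry one hydrogen each; no other group stands on or next to any reacting atom. One molecule is a three-atom chain: C1 is doubly bonded to S5, which has a formal positive charge, and S5 is singly bonded to O9, which has a formal negative charge. The other molecule is ethyne, with C3 and C8 joined by a triple bond. The two ends of the chain add across that triple bond: C1-C3 forms at one alkyne carbon and O9-C8 forms at the other. C1-S5 drops to a single bond, and C3-C8 drops to a double bond. The new ring has five atoms; S5 and O9 are now neutral, C8 bears the oxygen, and C3 bears the methylene carbon.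

Of this reaction's class 30 reactions are computed by us and summarised on a card (the numbers of one class's reactions, counted together); each is, as drawn, a 1,3-dipolar cycloaddition of a sulfine (a thiocarbonyl oxide) to an alkyne; these reactions all pair a thiocarbonyl S-oxide with ethyne or a disubstituted alkyne. The setting: electronic energy, ωB97M-V/def2-TZVP//B3LYP-D3(BJ)/def2-SVP, the gas phase; a barrier is measured from the separated molecules. From 15.3 kcal/mol to 24.7 kcal/mol run the middle eight tenths of the card's barriers; the median of all is 21.7 kcal/mol. The card checks itself: one member is left out and estimated by the median of the rest, and so each in turn; the mean miss is 3.0 kcal/mol, and for 40% of the members the estimate comes within two kcal/mol. The estimate for this reaction is 21.7 kcal/mol: the median of the members beside it. 21.7 kcal/mol is the barrier from this reaction's own calculation. Held against the range that eight in ten of the card's barriers fill, this barrier lies inside it. The estimate meets the calculated barrier to the tenth; the card's mean error is 3.0 kcal/mol. At the saddle point, in eight of ten of the card's reactions C1-C3 measures between 2.17 Å and 2.44 Å; the card's estimate is 2.29 Å, the calculated length 2.15 Å; in eight of ten of the card's reactions O9-C8 measures between 1.89 Å and 2.25 Å; the card's estimate is 2.15 Å, the calculated length 2.24 Å.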